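`O=c1o[cH:6][cH:5][cH:4][cH:8]1.Brc1ccc([CH:2]=[CH2:3])cc1>>O=C1O[C@@H:6]2[CH:5]=[CH:4][C@H:8]1[C@@H:2](c1ccc(Br)cc1)[CH2:3]2`

`O=c1o[cH:6][cH:5][cH:4][cH:8]1.C1CC1[CH:2]=[CH2:3]>>O=C1O[C@@H:6]2[CH:5]=[CH:4][C@H:8]1[C@@H:2](C1CC1)[CH2:3]2`

Read from left to right, both reactions drawn here are of one class: each is a Diels-Alder reaction of a 2-pyrone with an alkene.

The single change between the two drawings is the group on C2: the 4-bromophenyl member carries a benzene ring with bromine opposite the point of attachment, and the cyclopropyl member carries a three-membered carbon ring joined through one of its carbons. Everything else in the two drawings is identical. The pyrone partner is a six-membered ring containing a ring oxygen and a carbonyl carbon, and that ring oxygen and carbonyl carbon are bonded to each other as a cyclic ester. In the labelled drawing, C6 is the ring carbon bonded to the ring oxygen, C8 is the ring carbon bonded to the carbonyl carbon, and C5 and C4 lie between them. The alkene partner has its double bond between C2 and C3, and C3 is the unsubstituted methylene end.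

Two bonds form, C8-C2 and C6-C3, and no bond breaks as drawn. C2-C3 drops to a single bond, C8-C4 and C5-C6 drop to single bonds, and C4-C5 rises to a double bond. The changed group therefore sits directly on a reacting atom, C2, which gains the bond to C8. Each product is a bridged bicyclic lactone with C6 and C8 as bridgeheads, linked through C5 and C4, through C3 and C2, and through the ester unit, and its C2 bears the group of its member.

Either member's barrier starts from the separated molecules; every barrier below is an electronic energy at B3LYP-D3(BJ)/def2-SVP; the geometries come from the gas phase for both media; which barrier is the lower is said only for gaps over 1.0 kcal/mol. In the gas phase, the 4-bromophenyl member has a barrier of 13.5 kcal/mol and the cyclopropyl member one of 16.4 kcal/mol; between the two lies a gap of 2.9 kcal/mol, the 4-bromophenyl member being the lower. The barriers in a conductor-like polarizable continuum model of acetonitrile are 13.4 kcal/mol for the 4-bromophenyl member and 16.5 kcal/mol for the cyclopropyl member: the two lie 3.1 kcal/mol apart, and the 4-bromophenyl member has the lower barrier. Between the gas phase and the conductor-like model of acetonitrile the two barriers move by -0.1 kcal/mol (the 4-bromophenyl member) and +0.1 kcal/mol (the cyclopropyl member); the gap between the two, counted as the cyclopropyl member's barrier less the 4-bromophenyl member's, changes from +2.9 kcal/mol to +3.1 kcal/mol, by 0.2 kcal/mol. With 183 pairs of 132 reactions of this class counted, a barrier's move has a median size of 0.6 kcal/mol, a gap's move one of 0.6 kcal/mol, and eight of ten gaps move by no more than 1.2 kcal/mol; where the gap is called in the gas phase, in 132 pairs, the order holds in the conductor-like model of acetonitrile in 114, turns in none and is too close to call in 18; this pair is one of those counted. Where a further pair of the class comes in, the gap in the conductor-like model of acetonitrile is estimated as the gap in the gas phase, plus or minus 1.2 kcal/mol in eight cases of ten; the barriers themselves move no further in this class: 0.6 kcal/mol in the median against 0.6 kcal/mol; these numbers leave aside how near the continuum model comes to the truth. Worked on this pair: a move of 0.2 kcal/mol, within the allowance of 1.2 kcal/mol; the pair's order holds: the 4-bromophenyl member has the lower barrier in the gas phase and in the conductor-like model of acetonitrile.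

How often such an estimate holds was counted on some computed cases of the class; for further cases it may hold less often.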